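The forecaster judged the alkyne essentially unactivated at first sight of the two structures. The reaction before it is this one: `c1ccc([N+:6](=[CH2:3])[O-:1])cc1.COC[C:2]#[CH:4]>>COC[C:2]1=[CH:4][CH2:3][N:6](c2ccccc2)[O:1]1`. As drawn, from left to right, this step is a 1,3-dipolar cycloaddition of a nitrone to an alkyne. Partner A is `[CH2:3]=[N+:6]([O-:1])c1ccccc1`, which bears O1, C3 and N6, and partner B is `[CH:4]#[C:2]COC`, which bears C2 and C4.

What do the drawings themselves give? C3 is the methylene end of partner A, and N6 carries the phenyl group along with O1. C4 is the terminal carbon of partner B, and C2 carries the methoxymethyl group. Two new bonds form in the step, C3-C4 and O1-C2. The product holds a five-membered ring. In that ring N6 sits between O1 and C3, the C3-N6 double bond has dropped to a single bond, and a double bond remains between C2 and C4.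

How high should the climb be? The forecaster reasoned that the methoxymethyl group would offer no conjugation to the alkyne. It expected the phenyl group on N6 to lower the reactivity of partner A a little. The forecaster concluded that both effects would raise the barrier.

What should the two contacts look like at the transition state? The forecaster expected C3-C4 to be the shorter contact. It reasoned that this bond would join the open ends of the partners and follow the dominant orbital interaction. The forecaster argued that O1-C2 would be the longer contact. That bond should form at the internal carbon, from an oxygen lone pair that would be partly delocalized.

Where on the path should the transition state lie? The forecaster reasoned that the alkyne would have to bend considerably and would be only partly rehybridized there. It concluded that the transition state would be central.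

The calculation takes over from here. The optimised structure is a saddle point with a single imaginary frequency of 378i cm-1. At this point the reacting atoms form a ring of five atoms. Of the stretching of the two forming bonds in the imaginary mode, C3-C4 makes up 72%.

How long is C3-C4 at this point? The optimised structure has C3-C4 at 2.18 Å at the transition state. The forecast of 2.20 Å for C3-C4 came out 0.02 Å too long, which counts as a hit.

And the O1-C2 contact? The same structure has O1-C2 at 2.24 Å. The forecast of 2.42 Å for O1-C2 came out 0.18 Å too long.

Where do the frontier orbitals of the partners lie? Partner A has the HOMO of partner A at -6.2 eV at B3LYP-D3(BJ)/def2-SVP and the LUMO of partner A at -1.6 eV at B3LYP-D3(BJ)/def2-SVP. Partner B has the HOMO of partner B at -7.4 eV at B3LYP-D3(BJ)/def2-SVP and the LUMO of partner B at 0.6 eV at B3LYP-D3(BJ)/def2-SVP. The gap from the HOMO of partner A to the LUMO of partner B at B3LYP-D3(BJ)/def2-SVP, 6.7 eV, is larger than the gap from the HOMO of partner B to the LUMO of partner A at B3LYP-D3(BJ)/def2-SVP, 5.8 eV.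

What does it cost the partners to take this shape? For the energies from here on, energies are given in electronic energy with zero-point energy at ωB97M-V/def2-TZVP//B3LYP-D3(BJ)/def2-SVP in the gas phase and a barrier is counted from the complex of the two partners, unless something else is named. The electronic distortion energy of partner A at B3LYP-D3(BJ)/def2-SVP in the gas phase, 8.7 kcal/mol, is larger than that of partner B, 7.5 kcal/mol. Against this stands an electronic interaction energy of -13.3 kcal/mol between the two distorted partners at the transition state at B3LYP-D3(BJ)/def2-SVP in the gas phase.

How high is the barrier in the calculation? One figure is a 2.8 kcal/mol barrier above the separated molecules, in electronic energy at B3LYP-D3(BJ)/def2-SVP in the gas phase. The second figure is a 13.8 kcal/mol barrier above the complex of the two partners, in electronic energy with zero-point energy at ωB97M-V/def2-TZVP//B3LYP-D3(BJ)/def2-SVP in the gas phase. The blind forecast of 20.5 kcal/mol for the barrier in electronic energy with zero-point energy above the complex of the two partners at ωB97M-V/def2-TZVP//B3LYP-D3(BJ)/def2-SVP in the gas phase came out 6.7 kcal/mol too high. The step as a whole comes with a reaction energy that comes to -46.2 kcal/mol between the minima at the two ends of the path, in electronic energy with zero-point energy at ωB97M-V/def2-TZVP//B3LYP-D3(BJ)/def2-SVP in the gas phase.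

Now the bonds themselves: by bond order is meant the Wiberg bond order in the IAO basis, at B3LYP-D3(BJ)/def2-SVP. How far have they come at the saddle point? The two new bonds stand at a bond order of 0.34 for C3-C4 at the transition state and a bond order of 0.24 for O1-C2. The bonds already present in the partners show a bond order of 1.38 for C3-N6, a bond order of 2.52 for C4-C2 and a bond order of 1.23 for N6-O1. C3-C4 has made 33% of its change in bond order, and O1-C2 has made 23% of its change in bond order. On average the two forming bonds stand at 28% of their change in bond order. The blind forecast that the transition state would be central does not hold: the transition state is early.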